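`[H]/[O+:6]=[C-:5]/[C:9]1(C)C(C)(C)O[C:7]1=O`

Student: How far does the barrier of this ring expansion move when I change the level of theory?

Tutor: Start with the bonds. C7-C5 forms and C7-C9 breaks, and these two events make up the whole skeletal change. In the reactant `[H]/[O+:6]=[C-:5]/[C:9]1(C)C(C)(C)O[C:7]1=O` the carbonyl carbon C7 belongs to a four-membered lactone ring and is bonded to C9. C9 also carries a methyl group and, outside the ring, the carbon C5, which is drawn with a negative formal charge next to the positively charged, protonated O6. In the product `CC1(C)O[C:7](=O)[C:5]([OH:6])=[C:9]1C` C7 is attached to C5, so C5 has entered the ring and the lactone is now five-membered. As drawn, C5-O6 drops to a single bond, leaving a hydroxyl group on C5, and C5-C9 rises to a double bond. At the saddle point the reacting atoms C5, C7 and C9 form a ring of three atoms: the acyl carbon passes from one neighbour to the next.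

The saddle point and the minima on both sides of it were optimised at B3LYP-D3(BJ)/def2-SVP in the gas phase. The other levels are single points on those same structures. Two questions are open. How high is the climb for the shift of C7? By how much does that figure move from level to level?

A convention comes before any energy: energies are given in electronic energy at B3LYP-D3(BJ)/def2-SVP in the gas phase, unless something else is named, and a barrier is counted from the minimum at the reactant end of the path. For the migration of the acyl carbon, the barrier in electronic energy above the minimum at the reactant end of the path in the gas phase, always with the saddle point and the minima on both sides as optimised at B3LYP-D3(BJ)/def2-SVP, comes to 8.8 kcal/mol at B3LYP-D3(BJ)/def2-SVP, 8.3 kcal/mol at B3LYP/def2-SVP and 8.7 kcal/mol at M06-2X/def2-TZVP.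

Now the shifts, in the same order of levels. With the dispersion term left out, set against B3LYP-D3(BJ)/def2-SVP, B3LYP/def2-SVP//B3LYP-D3(BJ)/def2-SVP moves the barrier, counted from the minimum at the reactant end of the path, by 0.5 kcal/mol, which counts as about the same, both in electronic energy in the gas phase. For the remaining level, set against B3LYP-D3(BJ)/def2-SVP, M06-2X/def2-TZVP//B3LYP-D3(BJ)/def2-SVP moves the barrier, counted from the minimum at the reactant end of the path, by 0.1 kcal/mol, which counts as about the same, both in electronic energy in the gas phase.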